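Student: How far does the barrier of this hydrogen shift with ring closure move when I change the level of theory?

Tutor: Let us begin with the drawn structures. The reactant is `C/[C:9](N/[CH:2]=[CH:5]\N)=[CH:4]/[CH3:8]`. C9 carries a methyl group and the bridging nitrogen, and it is double-bonded to C4. C4 is joined to the methyl carbon C8, which holds H8. On the other side of the bridging nitrogen stands C2, double-bonded to C5, and C5 bears an amino group. The product is `C[C:9]1([CH:4]=[CH2:8])N[CH:2]1[CH2:5]N`.

Reading one structure against the other tells us what must happen. H8 leaves the methyl carbon, so C8-H8 breaks. It arrives at the carbon next to the amino group, so C5-H8 forms. C9-C2 forms as well, and with the bridging nitrogen already joined to both carbons, a ring of three atoms closes in the product. C8-C4 rises to a double bond, which leaves a vinyl group on C9. C9-C4 drops to a single bond. C2-C5 drops to a single bond too. At the saddle point the reacting atoms H8, C5, C2, C9, C4 and C8 form a ring of six atoms.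

Now the energies need a convention: unless something else is named, an energy here is an electronic energy at B3LYP-D3(BJ)/def2-SVP in the gas phase, and a barrier is counted from the minimum at the reactant end of the path. The saddle point and the minima on both sides were optimised at that level, and every other level is a single point on those structures.

How high is the climb at the geometry's own level? The calculation gives a barrier in electronic energy above the minimum at the reactant end of the path at B3LYP-D3(BJ)/def2-SVP in the gas phase that comes to 53.7 kcal/mol. And where does the path end? The calculation gives a reaction energy of 22.3 kcal/mol in electronic energy between the minima at the two ends of the path at B3LYP-D3(BJ)/def2-SVP in the gas phase.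

What is the share of the dispersion term? Leaving it out, the calculation gives a barrier in electronic energy above the minimum at the reactant end of the path at B3LYP/def2-SVP//B3LYP-D3(BJ)/def2-SVP in the gas phase that comes to 56.1 kcal/mol. Put as a difference, at B3LYP-D3(BJ)/def2-SVP, in electronic energy, the D3(BJ) dispersion term lowers the barrier, counted from the minimum at the reactant end of the path, by 2.4 kcal/mol.

Next comes another level. Here the calculation gives a barrier in electronic energy above the minimum at the reactant end of the path at M06-2X/def2-TZVP//B3LYP-D3(BJ)/def2-SVP in the gas phase that comes to 53.9 kcal/mol, along with a reaction energy of 16.0 kcal/mol in electronic energy between the minima at the two ends of the path at M06-2X/def2-TZVP//B3LYP-D3(BJ)/def2-SVP in the gas phase. For the shift, set against B3LYP-D3(BJ)/def2-SVP, M06-2X/def2-TZVP//B3LYP-D3(BJ)/def2-SVP moves the barrier, counted from the minimum at the reactant end of the path, by 0.2 kcal/mol, which counts as about the same, both in electronic energy in the gas phase.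

One level remains. The calculation gives a barrier in electronic energy above the minimum at the reactant end of the path at ωB97M-V/def2-TZVP//B3LYP-D3(BJ)/def2-SVP in the gas phase that comes to 54.2 kcal/mol, along with a reaction energy of 16.0 kcal/mol in electronic energy between the minima at the two ends of the path at ωB97M-V/def2-TZVP//B3LYP-D3(BJ)/def2-SVP in the gas phase. For the shift, set against B3LYP-D3(BJ)/def2-SVP, ωB97M-V/def2-TZVP//B3LYP-D3(BJ)/def2-SVP moves the barrier, counted from the minimum at the reactant end of the path, by 0.5 kcal/mol, which counts as about the same, both in electronic energy in the gas phase.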